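`C[CH2:6][OH:5].CC(C)(Br)[CH:9]=[O:7]`

The question is how high the barrier of the step below stands at each of five levels of theory, and what each level does to it relative to the level of the geometry.

On the left, C6 carries a methyl group, the oxygen O5 with its hydrogen H5, and the hydrogen H6, while C9 is an aldehyde carbon, double-bonded to O7 and attached to a quaternary carbon that bears two methyl groups and a bromine: `C[CH2:6][OH:5].CC(C)(Br)[CH:9]=[O:7]>>C[CH:6]=[O:5].CC(C)(Br)[CH2:9][OH:7]`. Two bonds form, H6-C9 and H5-O7, and two break, H6-C6 and O5-H5. C6-O5 rises to a double bond and C9-O7 drops to a single bond. As drawn, from left to right, this step is an uncatalysed transfer of two hydrogens from an alcohol to a carbonyl group.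

The saddle point and the minima on both sides were optimised at B3LYP-D3(BJ)/def2-SVP, and every other level is a single point on those geometries. The structures leave three things open. What does going to each other level do to the barrier? How high is the barrier at each level? What reaction energy does each level give?

Unless something else is named, an energy here is an electronic energy at B3LYP-D3(BJ)/def2-SVP in the gas phase and a barrier is counted from the separated molecules.

Two of the other levels share the basis set of the geometry's own level, and they come first. Going from B3LYP-D3(BJ)/def2-SVP to B3LYP/def2-SVP//B3LYP-D3(BJ)/def2-SVP, in electronic energy in the gas phase, raises the barrier, counted from the separated molecules, by 5.8 kcal/mol. Next, going from B3LYP-D3(BJ)/def2-SVP to ωB97X-D/def2-SVP//B3LYP-D3(BJ)/def2-SVP, in electronic energy in the gas phase, raises the barrier, counted from the separated molecules, by 3.2 kcal/mol. Then come the two levels with the other basis set. Going from B3LYP-D3(BJ)/def2-SVP to M06-2X/def2-TZVP//B3LYP-D3(BJ)/def2-SVP, in electronic energy in the gas phase, raises the barrier, counted from the separated molecules, by 6.9 kcal/mol. Finally, going from B3LYP-D3(BJ)/def2-SVP to ωB97M-V/def2-TZVP//B3LYP-D3(BJ)/def2-SVP, in electronic energy in the gas phase, raises the barrier, counted from the separated molecules, by 8.1 kcal/mol.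

Now the barriers themselves, in the same order, starting from the geometry's own level. The step has a barrier of 17.2 kcal/mol in electronic energy above the separated molecules at B3LYP-D3(BJ)/def2-SVP in the gas phase. The same saddle point then carries a barrier of 23.0 kcal/mol in electronic energy above the separated molecules at B3LYP/def2-SVP//B3LYP-D3(BJ)/def2-SVP in the gas phase. Next comes a barrier of 20.4 kcal/mol in electronic energy above the separated molecules at ωB97X-D/def2-SVP//B3LYP-D3(BJ)/def2-SVP in the gas phase. The step then shows a barrier of 24.1 kcal/mol in electronic energy above the separated molecules at M06-2X/def2-TZVP//B3LYP-D3(BJ)/def2-SVP in the gas phase. Last comes a barrier of 25.3 kcal/mol in electronic energy above the separated molecules at ωB97M-V/def2-TZVP//B3LYP-D3(BJ)/def2-SVP in the gas phase.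

That leaves the reaction energies, in the same order again. The step has a -4.2 kcal/mol reaction energy in electronic energy between the separate, relaxed molecules of the two sides at B3LYP-D3(BJ)/def2-SVP in the gas phase. Next stands a -3.5 kcal/mol reaction energy in electronic energy between the separate, relaxed molecules of the two sides at B3LYP/def2-SVP//B3LYP-D3(BJ)/def2-SVP in the gas phase. Then comes a -4.2 kcal/mol reaction energy in electronic energy between the separate, relaxed molecules of the two sides at ωB97X-D/def2-SVP//B3LYP-D3(BJ)/def2-SVP in the gas phase. The calculation continues with a -4.2 kcal/mol reaction energy in electronic energy between the separate, relaxed molecules of the two sides at M06-2X/def2-TZVP//B3LYP-D3(BJ)/def2-SVP in the gas phase. Last stands a -4.2 kcal/mol reaction energy in electronic energy between the separate, relaxed molecules of the two sides at ωB97M-V/def2-TZVP//B3LYP-D3(BJ)/def2-SVP in the gas phase.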